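`O=C1CC[N+:8](=[CH2:2])[N-:9]1.C[CH:3]=[CH2:5]>>C[C@@H:3]1[CH2:2][N:8]2CCC(=O)[N:9]2[CH2:5]1`

`O=C1CC[N+:8](=[CH2:2])[N-:9]1.N#CC[CH:3]=[CH2:5]>>N#CC[C@@H:3]1[CH2:2][N:8]2CCC(=O)[N:9]2[CH2:5]1`

Read from left to right, both reactions drawn here are of one class: each is a 1,3-dipolar cycloaddition of an azomethine imine to an alkene.

The single change between the two structures is the group on C3: the methyl member carries a methyl group there, and the cyanomethyl member carries a cyanomethyl group, a methylene carbon that bears a cyano group. C3 gains a bond in the reaction, and the changed group stands directly on this reacting atom. The alkene partner is propene in the methyl member and allyl cyanide in the cyanomethyl member; in each, C3 is the substituted alkene carbon and C5 the terminal methylene carbon. The dipole is the same molecule in both members: a five-membered ring of a carbonyl carbon, two methylene carbons, N8 and N9, with positive N8 double-bonded to the exocyclic methylene carbon C2 and negative N9 bonded to the carbonyl carbon. In both members two bonds form, C2-C3 and N9-C5, and no bond breaks outright. C2-N8 drops to a single bond, and C3-C5 drops to a single bond. Each product is neutral and holds two five-membered rings that share the atoms N8 and N9: the starting ring with its carbonyl group, and a new ring of C2, C3, C5, N9 and N8. The group on C3 stands on this new ring, and C3 is a stereocentre.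

The energies in both media rest on the geometries optimised in the gas phase; gaps of 1.0 kcal/mol or less are left uncalled; the zero of both barriers is the separated molecules; the kind of energy and the level stay the same throughout: electronic energy, at B3LYP-D3(BJ)/def2-SVP.

The methyl member's barrier stands at 7.9 kcal/mol and the cyanomethyl member's at 5.3 kcal/mol in the gas phase; the cyanomethyl member's is the lower by 2.6 kcal/mol.

The methyl member comes to a barrier of 10.0 kcal/mol in a conductor-like polarizable continuum model of toluene, the cyanomethyl member to one of 8.2 kcal/mol; the cyanomethyl member's is the lower by 1.8 kcal/mol.

Between the gas phase and the conductor-like model of toluene the two barriers move by +2.1 kcal/mol (the methyl member) and +2.9 kcal/mol (the cyanomethyl member); the gap between the two, counted as the cyanomethyl member's barrier less the methyl member's, changes from -2.6 kcal/mol to -1.8 kcal/mol, by 0.8 kcal/mol.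

For the 94 pairs counted in this class, which 113 reactions make up, 2.1 kcal/mol is the median size of a barrier's move and 0.4 kcal/mol that of a gap's; eight of ten gaps move by 0.7 kcal/mol or less; where the gap is called in the gas phase, in 63 pairs, the order holds in the conductor-like model of toluene in 63, turns in none and is too close to call in none; the class's count takes in this pair too.

Where a further pair of the class comes in, what the gap is in the gas phase serves as the estimate in the conductor-like model of toluene, and eight of ten stay within 0.7 kcal/mol of that; the barriers themselves move at least twice as far: 2.1 kcal/mol in the median against 0.4 kcal/mol; how true the continuum model is lies outside these numbers.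

The gap of this pair moves by 0.8 kcal/mol, which lies beyond the 0.7 kcal/mol that covers eight cases of ten; and the order stands: the lower barrier is the cyanomethyl member's in the gas phase and in the conductor-like model of toluene.

How often such an estimate holds was counted on some computed cases of the class; for further cases it may hold less often.

Each member's transition state is the endo one; the exo paths are not compared here.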